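What happens to the bonds in `O=[N+]([O-])c1ccc([C@@:9]2(C(F)(F)F)[CH2:8][C:4](=O)[O:3]2)cc1>>O=[C:4]=[O:3].O=[N+]([O-])c1ccc([C:9](C(F)(F)F)=[CH2:8])cc1`, and how high is the barrier to it?

Two bonds have to break, C8-C4 and C9-O3, and no pair of atoms that stands apart in the reactant ends up bonded. What the products gain is bond order: C8-C9 rises to a double bond, and O3-C4 rises to a double bond. Let us find those four bonds in the structure.

The reactant, `O=[C:4]1[CH2:8][C@@:9](c2ccc([N+](=O)[O-])cc2)(C(F)(F)F)[O:3]1`, is a four-membered ring made of C9, C8, C4 and O3. Walk round it. O3 is bonded to C9 and to C4. C4 is a carbonyl carbon and carries a further oxygen outside the ring. C8 is a methylene group joined to C4 and C9. C9 closes the ring and carries two further groups, a trifluoromethyl group and a benzene ring with a nitro group para to C9. The four groups on C9 all differ, so C9 is a stereocentre as drawn.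

Now look at the two bonds that break. C8-C4 and C9-O3 share no atom, so losing both splits the ring into two pairs of atoms. One pair is O3 and C4, still bonded. With the carbonyl oxygen they make carbon dioxide, `O=[C:4]=[O:3]`, in which C4 is double-bonded to both oxygens. The other pair is C8 and C9, still bonded, and they make the alkene `[CH2:8]=[C:9](c1ccc([N+](=O)[O-])cc1)C(F)(F)F`, with C8 as its methylene end and C9 bearing the trifluoromethyl group and the benzene ring. C9 is a stereocentre no longer. The nitro group passes through unchanged, and its formal charges are the only ones drawn on either side. One molecule goes in and two come out, all in the same step. How high is the pass between them?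

No structure was relaxed in a solvent: each number there rests on single points at the gas-phase geometries and is set against the gas phase; energies are electronic, at B3LYP-D3(BJ)/def2-SVP, the barrier counted from the minimum at the reactant end of the path; 0.5 kcal/mol or less counts as about the same. The calculation arrives at a barrier of 39.8 kcal/mol in the gas phase. The conductor-like model lowers the barrier by 2.3 kcal/mol in acetonitrile and lowers it by 1.2 kcal/mol in toluene. SMD lowers the barrier by 2.3 kcal/mol in acetonitrile and lowers it by 1.1 kcal/mol in toluene. The conductor-like model and SMD lie within 0.5 kcal/mol of each other in the barrier, for each solvent. Charges are IAO charges. The labelled atoms are C9, C8, C4 and O3, the ring atoms of the drawn reactant; C8-C4 and C9-O3 break, C8-C9 rises to a double bond and O3-C4 rises to a double bond. The labelled atoms bear 0.20 e more charge, whatever its sign, at the transition state than at the reactant end of the path. Take 100 steps computed alike whose labelled atoms bear over 0.10 e more charge, signs aside, at the transition state: acetonitrile in the conductor-like model lowers the barrier in 62 of them, leaves it about the same in 21 and raises it in 17; this step is among the 62 with the lower barrier; in SMD acetonitrile lowers this step's barrier. With the geometries unchanged, a better level, ωB97M-V/def2-TZVP, gives this step a gas-phase barrier of 47.5 kcal/mol.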